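The methyl member: `C[C:7](C)=[C:3]=O.C1[CH:2]=[CH:9]1>>C[C:7]1(C)[C:3](=O)[C@@H:2]2C[C@H:9]12`

The fluoro member: `C[C:7](F)=[C:3]=O.C1[CH:2]=[CH:9]1>>C[C@@:7]1(F)[C:3](=O)[C@H:2]2C[C@@H:9]12`

Taken from left to right as drawn, the one reaction is a [2+2] cycloaddition of a ketene with an alkene to a cyclobutanone and so is the other.

Both reactions have cyclopropene on the left-hand side, with its double bond between C2 and C9, beside a ketene in which C7 is doubly bonded to C3 and C3 is doubly bonded to the oxygen. On the right-hand side of each stands one molecule, a cyclobutanone whose four-membered ring shares an edge with a three-membered ring. The right-hand side has two bonds that the left-hand side lacks: C7-C9 and C3-C2. C7-C3 drops to a single bond, and so does C2-C9. The one group that is changed sits on C7, beside a methyl group that both ketenes carry: it is another methyl group in the methyl member and a fluoro group in the fluoro member. C7 is an atom whose bonds change, and the group stands on it on both sides; on the right-hand side C7 is a ring carbon joined to C3 and C9.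

Either member's reaction energy is a difference between the separate, relaxed molecules of the two sides: right-hand side less left-hand side; the reaction energies compared come from the single level B3LYP-D3(BJ)/def2-SVP, for the gas phase; the structures of reactants and products were optimised once, at B3LYP-D3(BJ)/def2-SVP, and their harmonic frequencies come from that level too; which member has the lower, that is the more negative, reaction energy is said only for differences above 1.0 kcal/mol; free energy is meant at 298.15 K, with each molecule as an ideal gas at 1 atm; both reactions join two molecules into one; the entropy lost with the free motion of two molecules enters only the free energy, with a plus sign.

The reaction energies in electronic energy are -56.0 kcal/mol (the methyl member) and -67.2 kcal/mol (the fluoro member); the fluoro member's reaction energy is the lower of the two, by 11.2 kcal/mol.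

In free energy the methyl member shows a reaction energy of -38.5 kcal/mol, the fluoro member one of -49.5 kcal/mol: a difference of 11.0 kcal/mol, and the fluoro member lies lower.

On paper, the fluoro member's reaction forwards and the methyl member's backwards add up to an exchange, whose energy is the fluoro member's reaction energy less the methyl member's.

The shifts from electronic energy to free energy are +17.5 kcal/mol (the methyl member) and +17.7 kcal/mol (the fluoro member); the difference between the two changes by 0.2 kcal/mol, from -11.2 kcal/mol to -11.0 kcal/mol.

Within the class (45 counted pairs from 58 reactions), by size, reaction energies shift by 17.1 kcal/mol in the median and differences change by 0.4 kcal/mol; eight in ten differences change by no more than 0.6 kcal/mol; ranking is possible in electronic energy for 39 pairs: in free energy the ranking comes out the same in 38, opposite in none, too close to call in 1; that count includes this pair.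

In the case of one more pair from this class, the difference in free energy can be put equal to the one in electronic energy, a rule that is off by 0.6 kcal/mol or less eight times out of ten; in 38 of the 39 ranked pairs the lower member stays the same; the 0.4 kcal/mol of a difference compares with 17.1 kcal/mol for a reaction energy on its own: at least double; what is measured is the change of the kind of energy, not the error of the harmonic treatment.

For this pair the rule is off by 0.2 kcal/mol, a miss within the 0.6 kcal/mol that covers eight pairs in ten; the ranking is the same both times: the fluoro member lies lower in electronic energy and in free energy.

How often such an estimate holds was counted on some computed cases of the class; for further cases it may hold less often.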